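A: In `CCO[C:8]1=[CH:2][CH:1]=[CH:9][C@@H:6]1[Si:3](C)(C)C` and `C[Si](C)(C)[C@H]1C=CC=C1c1ccco1` the drawing shows a five-membered carbon ring with a trimethylsilyl group on one ring carbon. The neighbouring ring carbon bears the group we vary: ethoxy in the first, 2-furyl in the second.

B: Where does that group sit relative to the reacting atoms?

A: The silicon is Si3, and it sits on C6. In both reactions Si3-C9 forms and Si3-C6 breaks. The varied group stands on C8, which is bonded directly to C6. C8 itself makes no bond to Si3.

B: And the ring bonds?

A: As drawn, C6-C8 rises to a double bond, C1-C2 rises to a double bond, C9-C1 drops to a single bond and C2-C8 drops to a single bond.

B: What would someone expect from the structures alone?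

A: The forecaster pictured silicon bridging C6 and C9 in the transition state. It reasoned that electron density would drift from the breaking bond into the ring. A group able to spread that density should stabilise the transition state and lower the barrier. The forecaster expected the 2-furyl group to do that over its own pi system. It expected the ethoxy group to push its oxygen lone pair into a ring already gaining density. The forecaster concluded that the 2-furyl member would have the lower barrier, and it guessed a definite gap. Unless something else is named, an energy here is an electronic energy at ωB97M-V/def2-TZVP on geometries from B3LYP-D3(BJ)/def2-SVP in the gas phase, and a barrier is counted from the reactant at its lowest located minimum. On the direction of the gap, the blind forecast that the 2-furyl member would have the lower barrier holds: the barrier in electronic energy above the reactant at its lowest located minimum at ωB97M-V/def2-TZVP//B3LYP-D3(BJ)/def2-SVP in the gas phase for the 2-furyl member, 13.8 kcal/mol, is lower than that for the ethoxy member, 18.2 kcal/mol. The blind forecast of 2.0 kcal/mol for the gap by which the 2-furyl member would lie below the other, both barriers taken in electronic energy above the reactant at its lowest located minimum at ωB97M-V/def2-TZVP//B3LYP-D3(BJ)/def2-SVP in the gas phase, came out 2.4 kcal/mol too small.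

B: Stated from one member to the other?

A: In the calculation, the barrier in electronic energy above the reactant at its lowest located minimum at ωB97M-V/def2-TZVP//B3LYP-D3(BJ)/def2-SVP in the gas phase of the ethoxy member lies 4.4 kcal/mol above that of the 2-furyl member.

B: Now each transition state. How long is Si3-C6, the bond that breaks?

A: The optimised structures have an Si3-C6 distance of 2.18 Å at the transition state of the ethoxy member and an Si3-C6 distance of 2.21 Å at the transition state of the 2-furyl member.

B: And Si3-C9, the bond that forms, with the charges at its two atoms?

A: By bond order is meant the Wiberg bond order in the IAO basis, by charge the IAO charge, at B3LYP-D3(BJ)/def2-SVP. On those terms, the two members are about the same in the Si3-C9 distance, the charge on Si3 and the charge on C9, all at the transition state.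

B: How evenly do the two silicon bonds change in each member?

A: Si3-C6 and Si3-C9 are about equally far along at the transition state of the ethoxy member. At the transition state of the 2-furyl member, Si3-C6 and Si3-C9 are about equally far along. The transition state is central in both members.

B: Where does the step end?

A: By the calculation, the reaction energy in electronic energy between the separate, relaxed molecules of the two sides at ωB97M-V/def2-TZVP//B3LYP-D3(BJ)/def2-SVP in the gas phase for the 2-furyl member, 1.1 kcal/mol, and that for the ethoxy member, 0.7 kcal/mol, are about the same.

B: Which reacting atom shows a difference between the members?

A: C6, the carbon next to the varied group. In the calculation, the charge on C6 at the transition state of the ethoxy member, -0.29 e, is more negative than that at the transition state of the 2-furyl member, -0.24 e.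

B: Does the charge on C6 at the transition state go along with the barrier?

A: In this pair the lower barrier in electronic energy above the reactant at its lowest located minimum at ωB97M-V/def2-TZVP//B3LYP-D3(BJ)/def2-SVP in the gas phase goes with the less negative charge on C6 at the transition state.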